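How high is the barrier of the step `Fc1ccc([C:4]#[N+:6][O-:1])cc1.C1CC1[C:8]#[CH:7]>>Fc1ccc(-[c:4]2[n:6][o:1][cH:7][c:8]2C2CC2)cc1`, and what does that number depend on? C4 carries the para-fluorophenyl ring and is triply bonded to N6, which bears the formal positive charge and carries O1 with the formal negative charge. C8 carries the cyclopropyl ring and is triply bonded to C7, which carries a hydrogen. Two bonds must form, C4-C8 and O1-C7. The product is drawn with a ring of five atoms, and the aryl and cyclopropyl groups stand on neighbouring carbons of that ring.

The step drawn here, read from left to right, is a 1,3-dipolar cycloaddition of a nitrile oxide to an alkyne.

The forecaster reasoned that conjugation with the aryl ring should make the dipole less reactive and raise the barrier. The forecaster judged that the two groups meeting on neighbouring carbons made this the less favourable orientation of addition. It expected a barrier above that of a plain nitrile oxide and alkyne. The forecaster also expected a step that releases energy. Two pi bonds should give way to two sigma bonds and an aromatic ring should appear. Conjugation of the aryl ring in the reactant and the neighbouring groups in the product should trim that release somewhat.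

Now the energies: what follows is electronic energy at ωB97M-V/def2-TZVP on geometries from B3LYP-D3(BJ)/def2-SVP in the gas phase, with each barrier counted from the separated molecules, wherever nothing else is named. The saddle point of the step stands at a 15.6 kcal/mol barrier above the separated molecules, in electronic energy at ωB97M-V/def2-TZVP//B3LYP-D3(BJ)/def2-SVP in the gas phase. The blind forecast of 14.0 kcal/mol for the barrier in electronic energy above the separated molecules at ωB97M-V/def2-TZVP//B3LYP-D3(BJ)/def2-SVP in the gas phase was 1.6 kcal/mol too low, which counts as a hit.

Zero-point energy is the vibrational energy that a molecule keeps even in its lowest state. With that term included, the step shows a 16.2 kcal/mol barrier above the separated molecules, in electronic energy with zero-point energy at ωB97M-V/def2-TZVP//B3LYP-D3(BJ)/def2-SVP in the gas phase. Enthalpy comes next, with a 15.9 kcal/mol barrier above the separated molecules, in enthalpy at ωB97M-V/def2-TZVP//B3LYP-D3(BJ)/def2-SVP in the gas phase. The free energy brings a 28.0 kcal/mol barrier above the separated molecules, in free energy (harmonic, 1 atm) at ωB97M-V/def2-TZVP//B3LYP-D3(BJ)/def2-SVP in the gas phase. Treating the low modes after Grimme gives a 29.0 kcal/mol barrier above the separated molecules, in free energy (low modes after Grimme, 1 atm) at ωB97M-V/def2-TZVP//B3LYP-D3(BJ)/def2-SVP in the gas phase. Changing the standard state gives a 26.1 kcal/mol barrier above the separated molecules, in free energy (harmonic, 1 M) at ωB97M-V/def2-TZVP//B3LYP-D3(BJ)/def2-SVP in the gas phase and, with the Grimme treatment of the low modes, a 27.1 kcal/mol barrier above the separated molecules, in free energy (low modes after Grimme, 1 M) at ωB97M-V/def2-TZVP//B3LYP-D3(BJ)/def2-SVP in the gas phase.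

Every count so far began at the separated molecules. The other starting point is the complex of the two partners. From there the calculation counts a 20.7 kcal/mol barrier above the complex of the two partners, in electronic energy at ωB97M-V/def2-TZVP//B3LYP-D3(BJ)/def2-SVP in the gas phase. Counted from the complex of the two partners the barrier in electronic energy at B3LYP-D3(BJ)/def2-SVP in the gas phase is 6.7 kcal/mol higher than counted from the separated molecules. One caution: in a basis of this size each partner borrows the other's basis functions once the two are close, which lowers the complex and the transition state by a few kcal/mol against the separated molecules (basis-set superposition). Free energy from the same complex comes to a 23.8 kcal/mol barrier above the complex of the two partners, in free energy (harmonic, 1 atm) at ωB97M-V/def2-TZVP//B3LYP-D3(BJ)/def2-SVP in the gas phase.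

The last question is where the step leads. On the reaction energy, the blind forecast of -63.0 kcal/mol for the reaction energy in electronic energy between the separate, relaxed molecules of the two sides at ωB97M-V/def2-TZVP//B3LYP-D3(BJ)/def2-SVP in the gas phase was 19.6 kcal/mol too high. The calculation reaches a -82.6 kcal/mol reaction energy between the separate, relaxed molecules of the two sides, in electronic energy at ωB97M-V/def2-TZVP//B3LYP-D3(BJ)/def2-SVP in the gas phase. The step shows a -77.5 kcal/mol reaction energy between the minima at the two ends of the path, in electronic energy at ωB97M-V/def2-TZVP//B3LYP-D3(BJ)/def2-SVP in the gas phase. The step also has a -72.2 kcal/mol reaction energy between the minima at the two ends of the path, in electronic energy at B3LYP-D3(BJ)/def2-SVP in the gas phase.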